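The bonds that have to be made and broken can be read from the labels in the reaction as drawn: `CC(C)(C)[C:7](=[O:4])[SiH3:5]>>CC(C)(C)[C:7][O:4][SiH3:5]`. The step drawn here, read from left to right, is a 1,2-shift of silicon from carbon to oxygen in an acylsilane.

Si5-O4 is the bond to be made and Si5-C7 the bond to be broken, while C7-O4 drops to a single bond. That gives three bonds to watch, and all three lie among the same three atoms: C7, O4 and Si5.

In the starting molecule, C7 is the carbonyl carbon and has three neighbours: O4 through a double bond, Si5 through a single bond, and the central carbon of a tert-butyl group through a single bond. O4 has no other partner. Si5 carries three hydrogens besides its bond to C7, which makes it a plain silyl group with no carbon substituent of its own. The carbon of the tert-butyl group attached to C7 bears three methyl groups and no hydrogen. The molecule has no ring. The step as drawn has one reactant and one product, with no second molecule and no formal charge on any atom. None of the hydrogens on silicon or on the methyl groups takes part in a bond change.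

In the product, `CC(C)(C)[C:7][O:4][SiH3:5]`, the new bond is Si5-O4, and O4 now stands between C7 and Si5 with two single bonds. C7 now bears two bonds as drawn, one to O4 and one to the tert-butyl group: it is a carbene carbon with no hydrogen on it.

The geometries come from B3LYP-D3(BJ)/def2-SVP; the barriers, electronic energies in the gas phase, count from the reactant at its lowest located minimum. Between B3LYP-D3(BJ)/def2-SVP and ωB97M-V/def2-TZVP this step's barrier moves by -7.5 kcal/mol: from 37.7 kcal/mol to 30.2 kcal/mol. Over 41 steps of the class, computed alike, that change has a median of -6.8 kcal/mol; its middle eight tenths run from -7.7 kcal/mol to -6.7 kcal/mol: this step lies inside that span. For a next step of this class computed alike: add the class's median to the barrier at B3LYP-D3(BJ)/def2-SVP and allow for 0.9 kcal/mol: in eight of ten or more of these steps the sum lay that near the barrier at ωB97M-V/def2-TZVP. For this step the sum is 30.9 kcal/mol and the barrier at ωB97M-V/def2-TZVP 30.2 kcal/mol: 0.7 kcal/mol apart, within the allowance; taken as it is, the barrier at B3LYP-D3(BJ)/def2-SVP misses that at ωB97M-V/def2-TZVP by 7.5 kcal/mol; this step is itself among the 41 steps counted.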